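`COc1ccc([C:6](=[O:4])/[CH:9]=[C:3](/C(F)(F)F)[O:1][SiH3:8])cc1`

O4-Si8 forms in the reaction `COc1ccc([C:6](=[O:4])/[CH:9]=[C:3](/C(F)(F)F)[O:1][SiH3:8])cc1>>COc1ccc(/[C:6]([O:4][SiH3:8])=[CH:9]/[C:3](C(F)(F)F)=[O:1])cc1`. O1-Si8 breaks in the same step.

The step drawn here, read from left to right, is a 1,5-shift of a silyl group between the two oxygens of a silyl enol ether of a 1,3-dicarbonyl compound.

What does the reactant hold at its two oxygens? In `COc1ccc([C:6](=[O:4])/[CH:9]=[C:3](\[O:1][SiH3:8])C(F)(F)F)cc1`, O1 has two single bonds, one to C3 and one to Si8, and Si8 bears three hydrogens besides. O4 carries no silicon: it is the oxygen of a ketone, joined to C6 by a double bond.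

What lies between the two oxygens? A chain of three carbons: C3, C9 and C6. C3 and C9 are joined by a double bond, C9 and C6 by a single bond, and C9 bears one hydrogen. The chain from O1 to O4 has five atoms, with Si8 on its O1 end.

What else sits on the reacting carbons? C3 bears the trifluoromethyl group. C6 bears a para-methoxyphenyl group, a benzene ring with a methoxy group on the ring carbon opposite C6. Both groups stay on their carbons from one side of the reaction to the other.

Which other bonds change in the same step? There are four. C6-C9 rises to a double bond, C3-O1 rises to a double bond, O4-C6 drops to a single bond, and C9-C3 drops to a single bond.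

What is new in the product? In `COc1ccc(/[C:6](=[CH:9]/[C:3](=[O:1])C(F)(F)F)[O:4][SiH3:8])cc1`, Si8 stands on O4, C6 bears that silyl ether oxygen beside the aryl group, and C3 is the carbonyl carbon of a trifluoromethyl ketone.

Barriers from the reactant at its lowest located minimum, in electronic energy, in the gas phase, on geometries optimised at B3LYP-D3(BJ)/def2-SVP.

5.6 kcal/mol at B3LYP-D3(BJ)/def2-SVP, 6.2 kcal/mol at ωB97M-V/def2-TZVP: this step's barrier moves by +0.6 kcal/mol between the two.

Over 96 steps of the class, computed alike, that change has a median of +0.1 kcal/mol; its middle eight tenths run from -0.4 kcal/mol to +0.6 kcal/mol: this step lies at the upper edge of that span.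

The class's median move, +0.1 kcal/mol, is small: what counts on a next step of this class computed alike is the allowance: the barrier at B3LYP-D3(BJ)/def2-SVP with the median added came within 0.5 kcal/mol of the barrier at ωB97M-V/def2-TZVP in eight of ten or more of these steps.

On this step itself 5.6 kcal/mol with the median added gives 5.7 kcal/mol, 0.5 kcal/mol from the 6.2 kcal/mol at ωB97M-V/def2-TZVP: within that allowance; without the median added the miss is 0.6 kcal/mol; this step is one of the 96 steps counted.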